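`C[C:4](C)=[S+:3][O-:8].O=[N+]([O-])c1ccc([C:5]#[CH:6])cc1>>C[C:4]1(C)[S:3][O:8][C:5](c2ccc([N+](=O)[O-])cc2)=[CH:6]1`

`C[C:4](C)=[S+:3][O-:8].c1ccc([C:5]#[CH:6])nc1>>C[C:4]1(C)[S:3][O:8][C:5](c2ccccn2)=[CH:6]1`

One class holds both reactions shown: taken from left to right as drawn, either one is a 1,3-dipolar cycloaddition of a sulfine (a thiocarbonyl oxide) to an alkyne.

The 4-nitrophenyl member and the 2-pyridyl member start from the same sulfine: C4 carries two methyl groups and is double-bonded to S3, and S3, with a formal positive charge, bears O8, with a formal negative charge. Its partner on the left-hand side is in each case an alkyne, with a hydrogen on C6, a triple bond C6-C5 and an aromatic ring on C5. On the right-hand side of each reaction stands one molecule, with a five-membered ring of C4, S3, O8, C5 and C6. Two bonds form in both reactions: C4-C6 and O8-C5. C4-S3 drops to a single bond, C6-C5 is drawn as a double bond on the right-hand side, and the formal charges on S3 and O8 are gone. The one changed group is the aromatic ring on C5. In the 4-nitrophenyl member it is a benzene ring with a nitro group opposite the ring carbon bonded to C5; in the 2-pyridyl member it is a pyridine ring whose nitrogen stands next to that ring carbon. On both sides of each reaction, this group sits directly on C5, an atom whose bonds change. The ring nitrogen of the 2-pyridyl member is two bonds from C5, and the nitro group of the 4-nitrophenyl member is further off.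

Two reaction energies within 1.0 kcal/mol of each other are too close to call; otherwise the more negative one is named as the lower; the reaction energies compared come from the single level B3LYP-D3(BJ)/def2-SVP, for the gas phase; reactants and products keep the structures optimised at B3LYP-D3(BJ)/def2-SVP, where their harmonic frequencies are computed as well; a reaction energy is, for both members, the difference between the separate, relaxed molecules of the two sides, left-hand side subtracted from right-hand side; each free energy is that of ideal gases at 1 atm and 298.15 K; where two molecules become one, the free motion of two is traded for vibration in one, and the entropy so lost puts the reaction energy in free energy above the electronic one. Taken in electronic energy, the reaction energy is -60.3 kcal/mol in the 4-nitrophenyl member's case and -63.7 kcal/mol in the 2-pyridyl member's; the difference comes to 3.4 kcal/mol, and the lower value belongs to the 2-pyridyl member. The 4-nitrophenyl member has a reaction energy of -44.5 kcal/mol in free energy, the 2-pyridyl member one of -46.2 kcal/mol; the 2-pyridyl member's reaction energy is the lower of the two, by 1.7 kcal/mol. Subtracting the 4-nitrophenyl member's reaction energy from the 2-pyridyl member's gives the energy of a formal exchange: the 2-pyridyl member's reaction forwards, the 4-nitrophenyl member's backwards. As the kind of energy changes, the 4-nitrophenyl member's reaction energy shifts by +15.8 kcal/mol, the 2-pyridyl member's by +17.5 kcal/mol; the difference was -3.4 kcal/mol and becomes -1.7 kcal/mol: a change of 1.7 kcal/mol. For this class the count runs over 566 pairs, which draw on 461 reactions: signs aside, the median is 17.2 kcal/mol for a reaction energy's shift and 0.6 kcal/mol for a difference's change, and 1.0 kcal/mol bounds the change in eight pairs out of ten; of 435 pairs with a lower member in electronic energy, that member is still the lower in free energy in 403, the other one in none, and the call is too close in 32; this pair was itself counted. Looking ahead to the next pair of this class, the difference in electronic energy is kept as the estimate in free energy, with 1.0 kcal/mol either way covering eight cases out of ten; the ranking is kept in 403 of 435 ranked pairs; one reaction energy alone shifts by 17.2 kcal/mol in the median, at least double the 0.6 kcal/mol of a difference; the 1.0 kcal/mol reflects how the differences scatter, not how accurate the harmonic treatment is. Held against that rule, this pair's difference changes by 1.7 kcal/mol, outside the rule's 1.0 kcal/mol; the 2-pyridyl member stays the lower member, in electronic energy and in free energy.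

How often such an estimate holds was counted on some computed cases of the class; for further cases it may hold less often.

The def2-SVP basis is too small for the bonds of oxidised sulfur. The electronic reaction energies are better taken from ωB97M-V/def2-TZVP, which on the same geometries gives -49.0 kcal/mol for the 4-nitrophenyl member and -51.9 kcal/mol for the 2-pyridyl member.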